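The 3,5-difluorophenyl member: `O=[S:4]1(=O)[CH2:8][C:1](c2cc(F)cc(F)c2)=[C:5](C(F)(F)F)[CH2:2]1>>O=[S:4]=O.Fc1cc(F)cc([C:1](=[CH2:8])[C:5](C(F)(F)F)=[CH2:2])c1`

The bromo member: `O=[S:4]1(=O)[CH2:8][C:1](Br)=[C:5](C(F)(F)F)[CH2:2]1>>O=[S:4]=O.FC(F)(F)[C:5]([C:1](Br)=[CH2:8])=[CH2:2]`

Read from left to right, both reactions drawn here are of one class: each is a cheletropic loss of sulfur dioxide from a 3-sulfolene to a diene.

The two structures differ in a single group on C1: a 3,5-difluorophenyl ring in the 3,5-difluorophenyl member, a bromine atom in the bromo member. The remainder of the drawing is common to the two. Each reactant is a five-membered ring of one sulfur and four carbon atoms. S4 carries two oxygen atoms and is bonded to the methylene carbons C8 and C2; these are joined through C1 and C5, which share the carbon-carbon double bond of the ring. C5 bears a trifluoromethyl group in both members. In each reaction the bonds C8-S4 and C2-S4 break, and the ring opens at sulfur. No new bond links two atoms that stand apart in the reactant. Within the carbon skeleton, C8-C1 and C5-C2 each rise to a double bond, and C1-C5 drops to a single bond. The varied group stands on C1, an atom whose neighbours stay the same throughout: as drawn, its bonds change in order alone. C1 is bonded directly to C8, one of the two carbons that part from sulfur, and C5 stands between C1 and C2. The products are sulfur dioxide, made up of S4 and its two oxygen atoms, and a diene with the carbon sequence C8, C1, C5, C2 and methylene ends at C8 and C2. The diene carries the varied group on C1 and the trifluoromethyl group on C5.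

Two barriers that lie 1.0 kcal/mol or less apart count as too close to call; the geometries come from B3LYP-D3(BJ)/def2-SVP for both levels; the two barriers have the same kind of zero: the reactant at its lowest located minimum; electronic energy and the gas phase apply to every barrier here. For the 3,5-difluorophenyl member the barrier at B3LYP-D3(BJ)/def2-SVP is 19.8 kcal/mol, for the bromo member it is 21.0 kcal/mol, a gap of 1.2 kcal/mol with the 3,5-difluorophenyl member as the lower. The 3,5-difluorophenyl member's barrier stands at 26.1 kcal/mol and the bromo member's at 26.4 kcal/mol at B3LYP-D3(BJ)/def2-TZVP: the two lie 0.3 kcal/mol apart, too close to call. From B3LYP-D3(BJ)/def2-SVP to B3LYP-D3(BJ)/def2-TZVP the 3,5-difluorophenyl member's barrier moves by +6.3 kcal/mol and the bromo member's by +5.4 kcal/mol; with its sign, as the bromo member's barrier less the 3,5-difluorophenyl member's, the gap reads +1.2 kcal/mol and then +0.3 kcal/mol: a move of 0.9 kcal/mol. Across 397 counted pairs of 293 reactions in this class, a single barrier moves by a median of 5.1 kcal/mol, the gap of a pair by a median of 0.5 kcal/mol, signs left aside; eight of ten gaps stay within 1.2 kcal/mol; of the 225 pairs whose gap is called at B3LYP-D3(BJ)/def2-SVP, the order at B3LYP-D3(BJ)/def2-TZVP is the same in 183, the reverse in none and too close to call in 42; the count takes in this pair too. Where a further pair of the class comes in, the gap at B3LYP-D3(BJ)/def2-TZVP is estimated as the gap at B3LYP-D3(BJ)/def2-SVP, plus or minus 1.2 kcal/mol in eight cases of ten; the barriers themselves move at least twice as far: 5.1 kcal/mol in the median against 0.5 kcal/mol; none of these numbers says how accurate either level is. Worked on this pair: a move of 0.9 kcal/mol, within the allowance of 1.2 kcal/mol; and the order that is called at B3LYP-D3(BJ)/def2-SVP cannot be called at B3LYP-D3(BJ)/def2-TZVP.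

How often such an estimate holds was counted on some computed cases of the class; for further cases it may hold less often.

With the geometries unchanged, a better level, ωB97M-V/def2-TZVP, gives barriers of 33.9 kcal/mol for the 3,5-difluorophenyl member and 34.6 kcal/mol for the bromo member.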